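What bonds have to be made and broken in `C[N+:2]([CH-:9][C:3](C1CCCC1)=[CH2:6])=[CH2:1]>>C[N:2]1[CH:9]=[C:3](C2CCCC2)[CH2:6][CH2:1]1`, and how far apart do two kinds of calculation put its barrier?

The one bond to be made is C1-C6, between two methylene ends; the three others that change are C9-C3, N2-C1 and C3-C6, and these change in order. As drawn, from left to right, this step is a 1,5-electrocyclisation of a C-vinyl azomethine ylide.

Start with the reactant, which is neutral overall and carries two formal charges: the plus charge on N2 and the minus charge on C9. N2 bears a methyl group, a double bond to C1 and a single bond to C9. C9 bears one hydrogen and is joined by a single bond to C3. C3 carries a cyclopentyl group and a double bond to C6. Read along the chain, the reacting atoms run C1, N2, C9, C3, C6, so linking the two ends closes a ring. Each end, C1 and C6, bears two hydrogens and no substituent, while the methyl group stands on N2 and the cyclopentyl group on C3.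

Now the changes, as drawn. C1-C6 forms. C9-C3 rises to a double bond, N2-C1 drops to a single bond, and C3-C6 drops to a single bond. No bond breaks outright, and no atom leaves, so reactant and product are isomers.

What is new in the product is a five-membered ring containing N2, with its one double bond between C9 and C3. The formal charges are gone: N2 now bears three single bonds, C9 keeps its hydrogen, and C3 keeps its cyclopentyl group.

Electronic energies in the gas phase, barriers from the reactant at its lowest located minimum; both levels on geometries from B3LYP-D3(BJ)/def2-SVP. 10.2 kcal/mol at B3LYP/def2-SVP, 9.7 kcal/mol at B3LYP-D3(BJ)/def2-SVP: this step's barrier moves by -0.5 kcal/mol between the two. Eight of ten of the 93 steps of its class computed alike show a move between -1.0 kcal/mol and +0.1 kcal/mol, with a median of -0.5 kcal/mol: this step lies inside that span. The class's median move, -0.5 kcal/mol, is small: what counts on a next step of this class computed alike is the allowance: the barrier at B3LYP/def2-SVP with the median added came within 0.6 kcal/mol of the barrier at B3LYP-D3(BJ)/def2-SVP in eight of ten or more of these steps. On this step itself 10.2 kcal/mol with the median added gives 9.7 kcal/mol, 0.0 kcal/mol from the 9.7 kcal/mol at B3LYP-D3(BJ)/def2-SVP: within that allowance; with nothing added the two barriers lie 0.5 kcal/mol apart; this step is itself among the 93 steps counted.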